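Look at the reactant `C[C:6](CC[CH:3]([NH2:4])[CH2:8]C)=[O:9]` and ask what sits on the reacting atoms. C3 is a saturated carbon that bears the amino group, with N4 and its hydrogen H4, and the ethyl group, whose methylene carbon is C8. C6 is the carbonyl carbon of a methyl ketone, doubly bonded to O9. A chain of two methylene groups ties C3 to C6. Now compare the product `[H]/[N:4]=[CH:3]/CC[C:6](C)([OH:9])[CH2:8]C`. Which bonds have to change? C8-C3 breaks and C6-C8 forms, so the ethyl group changes its place from one carbon to the other. N4-H4 breaks and O9-H4 forms, so the hydrogen changes its place from nitrogen to oxygen. C3-N4 rises to a double bond, and C6-O9 drops to a single bond. The six atoms H4, N4, C3, C8, C6 and O9 form the reacting ring.

What would you expect from the drawings alone? The forecaster reasoned that a saturated carbon shared between two centres has nothing to stabilise it as a bridging hydrogen has. It thought that the amine lone pair would help the breaking carbon-carbon bond, but it expected the tether to keep the migrating carbon from lining up with both partners. A costly step should result, the forecaster concluded. It expected the breaking carbon-carbon bond to be stretched beyond a normal single bond. The forecaster argued that positive character would build on N4 and make H4 acidic, so the hydrogen should sit close to O9. In bond order the hydrogen transfer should then be further along than the carbon-carbon cleavage.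

Now to the saddle point itself. How long are the four bonds there? The calculation gives 2.15 Å for C6-C8 and 1.59 Å for O9-H4 and 2.47 Å for C8-C3 and 1.07 Å for N4-H4 at the transition state. On the breaking carbon-carbon bond: the forecast of 2.15 Å for C8-C3 came out 0.32 Å too short. On the new bond to oxygen: the forecast of 1.25 Å for O9-H4 came out 0.34 Å too short.

Lengths of different kinds of bond are hard to set side by side, and bond orders do that job; here bond orders are Wiberg bond orders in the IAO basis and charges are IAO charges, at B3LYP-D3(BJ)/def2-SVP on the data set's geometries. How far has each carbon-carbon bond come? By the calculation C8-C3 has made 72% of its change in bond order at the transition state, and C6-C8 has made 46% of its change in bond order. And the two bonds to hydrogen? There N4-H4 has made 23% of its change in bond order, and O9-H4 has made 19% of its change in bond order. On the hydrogen transfer against the cleavage: the blind forecast that O9-H4 would be further along than C8-C3 at the transition state does not hold: at the transition state, C8-C3 is further along than O9-H4. What does C8 look like, held between its two carbons? The calculation gives a charge of -0.40 e on C8 at the transition state, next to a charge of 0.10 e on C3 and a charge of 0.32 e on C6. Where does the saddle point stand between the two sides? By the calculation on average the four forming and breaking bonds stand at 40% of their change in bond order, and the transition state is central.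

Only now do you need energies, and a convention comes with them: the level is B3LYP-D3/TZVP in the gas phase and the energies are given in electronic energy, unless something else is named; a barrier is counted from the reactant as the data set optimised it on its own. The saddle point and the energies, at B3LYP-D3/TZVP, come from the RGD1 data set, which assigned the saddle point to this reaction with a trained classifier and reports no path followed from it at a DFT level; ours, on the data set's geometries, are the bond orders and charges, at B3LYP-D3(BJ)/def2-SVP. How high is the climb? The calculation gives a barrier of 73.6 kcal/mol in electronic energy at B3LYP-D3/TZVP in the gas phase (above the reactant as the data set optimised it on its own). On that height: the blind forecast of 60.0 kcal/mol for the barrier in electronic energy at B3LYP-D3/TZVP in the gas phase (above the reactant as the data set optimised it on its own) came out 13.6 kcal/mol too low. How do the two sides compare? The calculation gives a reaction energy in electronic energy at B3LYP-D3/TZVP in the gas phase (between the molecules of the two sides, each as the data set optimised it on its own) that comes to 13.1 kcal/mol. And the way back? For it the calculation gives a reverse barrier of 60.5 kcal/mol in electronic energy at B3LYP-D3/TZVP in the gas phase (above the product as the data set optimised it on its own).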